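The forecaster thought of the ring nitrogen on seeing `COc1cc[n:4]cc1.Fc1ccc([CH2:6][Br:7])cc1>>COc1cc[n+:4]([CH2:6]c2ccc(F)cc2)cc1.[Br-:7]`. It reasoned that the whole question should turn on how willing that nitrogen would be to attack.

The step drawn here, read from left to right, is a Menshutkin-type alkylation of an azine or azole at nitrogen by an alkyl halide. Partner A is `COc1cc[n:4]cc1`, which bears N4, and partner B is `Fc1ccc([CH2:6][Br:7])cc1`, which bears C6 and Br7.

The drawing settles what changes. N4-C6 forms and C6-Br7 breaks, N4 carries a positive charge on the product side, and Br7 leaves as an anion. A methoxy group stands para to N4 on the ring of partner A. A fluorine stands on the ring of partner B, para to the ring carbon that bears C6.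

How high should the barrier be? The forecaster reasoned that the methoxy group should feed electron density toward N4 and trim the barrier. It expected the aryl ring to ease the substitution at C6 because conjugation should stabilise a partly cationic transition state. The fluorine was thought to have a nearly neutral effect. Bromide should be a good leaving group. The forecaster argued that the entropic cost should be largely paid in forming the complex. It inferred a value for the barrier from these points.

What should the two changing bonds look like at the top? The forecaster reasoned that C6-Br7 should be stretched because solvent would stabilise the ions formed. N4-C6 was thought to be still long at that point. It guessed a length for each bond.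

And the overall look of the transition state? The forecaster judged that an activated nitrogen and a benzylic carbon should give a central transition state, leaning neither way.

Now the calculation, beginning with the height. For the energies from here on, energies are given in free energy (low modes after Grimme, 1 atm) at B3LYP-D3(BJ)/def2-TZVP//B3LYP-D3(BJ)/ma-def2-SVP (with p functions on hydrogen) in a conductor-like polarizable continuum model of acetonitrile and a barrier is counted from the complex of the two partners, unless something else is named; the geometries were optimised in that medium too. The path has a single stage, and its saddle point has a single imaginary frequency of 320i cm-1. The climb to that point comes out as an 11.7 kcal/mol barrier at B3LYP-D3(BJ)/def2-TZVP//B3LYP-D3(BJ)/ma-def2-SVP (with p functions on hydrogen) in a conductor-like polarizable continuum model of acetonitrile, in free energy (low modes after Grimme, 1 atm), above the complex of the two partners. The blind forecast of 21.0 kcal/mol for the barrier in free energy (low modes after Grimme, 1 atm) above the complex of the two partners at B3LYP-D3(BJ)/def2-TZVP//B3LYP-D3(BJ)/ma-def2-SVP (with p functions on hydrogen) in a conductor-like polarizable continuum model of acetonitrile turned out 9.3 kcal/mol too high. The path as a whole carries a reaction energy of -17.8 kcal/mol at B3LYP-D3(BJ)/def2-TZVP//B3LYP-D3(BJ)/ma-def2-SVP (with p functions on hydrogen) in a conductor-like polarizable continuum model of acetonitrile, in free energy (low modes after Grimme, 1 atm), between the minima at the two ends of the path.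

Which pair of frontier orbitals lies closer across the two partners? The gap from the HOMO of partner B to the LUMO of partner A at B3LYP-D3(BJ)/ma-def2-SVP (with p functions on hydrogen), 6.2 eV, is larger than the gap from the HOMO of partner A to the LUMO of partner B at B3LYP-D3(BJ)/ma-def2-SVP (with p functions on hydrogen), 5.6 eV.

What of the geometry at the top? The three reacting atoms form an angle N4-C6-Br7 of 163° at the transition state. The breaking bond is next, and the optimised path has C6-Br7 measuring 2.02 Å at the reactant end of the path and C6-Br7 measuring 2.51 Å at the transition state. The forecast of 2.45 Å for C6-Br7 turned out 0.06 Å too short, which counts as a hit. The new bond has N4-C6 measuring 1.49 Å at the product end of the path and N4-C6 measuring 2.33 Å at the transition state. The forecast of 2.15 Å for N4-C6 turned out 0.18 Å too short.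

One question remains: how far have the bonds come at the saddle point? For this, charges are IAO charges and bond orders are Wiberg bond orders in the IAO basis, at B3LYP-D3(BJ)/ma-def2-SVP (with p functions on hydrogen). The structure there carries an N4-C6 bond order of 0.22 at the transition state and a C6-Br7 bond order of 0.45. N4-C6 has covered 24% of the way to its product bond order, and C6-Br7 has covered 51% of the way to its product bond order. The two forming and breaking bonds have made 37% of their change in bond order on average. The blind forecast that the transition state would be central does not hold: this is an early transition state.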